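`N/[C:1](=[CH:4]/O)[CH2:7][C:6](=O)O`

Let us put the bonds on the board. C1-C6 forms and C4-C7 forms, while C7-C6 breaks. Those are the changes between `N/[C:1](=[CH:4]/O)[CH2:7][C:6](=O)O` and `N[C:1]1([C:6](=O)O)[CH:4](O)[CH2:7]1`, and we can read them straight off the two drawings.

In the starting molecule C1 carries the amino group and is doubly bonded to C4, which carries the hydroxyl group. C1 also holds the methylene carbon C7, and C7 holds the carboxyl carbon C6. In the product the carboxyl group stands on C1, and C7 is joined to C4 as well as to C1, so a three-membered carbon ring has closed. The double bond C1-C4 drops to a single bond. In words, the carboxyl group leaves the methylene carbon for its neighbour, and the methylene carbon takes hold of the other end of the former double bond.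

At the saddle point the reacting atoms C1, C4, C7 and C6 form a ring of four atoms. The saddle point and the minima on both sides of it were optimised at B3LYP-D3(BJ)/def2-SVP, and every other level we write down here is a single point on those structures.

What is open, then? How high is the barrier for moving a carboxyl group and closing a ring in the same step? And how does that number look when we ask one level after another? Before any energy goes on the board we fix our convention: barriers are counted from the minimum at the reactant end of the path; unless something else is named they are given in electronic energy, in the gas phase, at B3LYP-D3(BJ)/def2-SVP.

Starting with the geometry's own level, the calculation gives a 70.0 kcal/mol barrier in electronic energy above the minimum at the reactant end of the path at B3LYP-D3(BJ)/def2-SVP in the gas phase. With the same basis set, the next level on our list returns a 70.4 kcal/mol barrier in electronic energy above the minimum at the reactant end of the path at B3LYP/def2-SVP//B3LYP-D3(BJ)/def2-SVP in the gas phase. Next we write a 69.7 kcal/mol barrier in electronic energy above the minimum at the reactant end of the path at M06-2X/def2-TZVP//B3LYP-D3(BJ)/def2-SVP in the gas phase. The fourth entry is a 70.0 kcal/mol barrier in electronic energy above the minimum at the reactant end of the path at ωB97M-V/def2-TZVP//B3LYP-D3(BJ)/def2-SVP in the gas phase.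

Now the other end of the path: where does the cyclopropane lie against the open chain? For the geometry's own level we find an 11.9 kcal/mol reaction energy in electronic energy between the minima at the two ends of the path at B3LYP-D3(BJ)/def2-SVP in the gas phase. Beside it stands an 11.8 kcal/mol reaction energy in electronic energy between the minima at the two ends of the path at B3LYP/def2-SVP//B3LYP-D3(BJ)/def2-SVP in the gas phase. Then we have a 9.0 kcal/mol reaction energy in electronic energy between the minima at the two ends of the path at M06-2X/def2-TZVP//B3LYP-D3(BJ)/def2-SVP in the gas phase, and after that a 10.2 kcal/mol reaction energy in electronic energy between the minima at the two ends of the path at ωB97M-V/def2-TZVP//B3LYP-D3(BJ)/def2-SVP in the gas phase.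

That leaves the shifts of the barrier against the geometry's own level, in the same order of levels. Going from B3LYP-D3(BJ)/def2-SVP to B3LYP/def2-SVP//B3LYP-D3(BJ)/def2-SVP, in electronic energy in the gas phase, moves the barrier, counted from the minimum at the reactant end of the path, by 0.3 kcal/mol, which counts as about the same. Going from B3LYP-D3(BJ)/def2-SVP to M06-2X/def2-TZVP//B3LYP-D3(BJ)/def2-SVP, in electronic energy in the gas phase, moves the barrier, counted from the minimum at the reactant end of the path, by 0.3 kcal/mol, which counts as about the same. Going from B3LYP-D3(BJ)/def2-SVP to ωB97M-V/def2-TZVP//B3LYP-D3(BJ)/def2-SVP, in electronic energy in the gas phase, moves the barrier, counted from the minimum at the reactant end of the path, by 0.1 kcal/mol, which counts as about the same.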